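The forecaster could see the drawn structures, the bonds that change and what was asked, and it could see no number from the calculation. Here is the step as drawn: `FC([C@H]1C(=Cc2cc(c[c:2](c2O1)[CH:8]=[CH2:3])Cl)C(=O)O)(F)F.C[C:1](C)C>>c1(cc2c([c:2]([CH:8][CH2:3][C:1](C)(C)C)c1)O[C@@H](C(F)(F)F)C(C(O)=O)=C2)Cl`. The drawing shows an addition of a carbon radical to the methylene end of a vinyl arene. The substrate has a benzene ring fused to a six-membered ring holding an oxygen, with the trifluoromethyl group and the carboxylic acid on that second ring and a chlorine on the benzene ring. The vinyl group hangs from ring carbon C2. The tert-butyl radical carries its radical centre on C1. The new bond C3-C1 forms, C3-C8 becomes a single bond, and the product has its radical centre on C8, next to C2.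

The forecaster reasoned that the tert-butyl radical was nucleophilic and the ring electron-poor, so the match should lower the barrier slightly. The forecaster thought that a benzylic radical in the product would provide a strong driving force. The forecaster argued that the methyl groups on C1 and the bending of that centre would keep the barrier from vanishing. It reasoned that the barrier in free energy would exceed the electronic one, since soft modes between the two partners should stiffen at the saddle point. The forecaster expected an early transition state, and it reasoned that the three methyl groups on C1 would lengthen the forming C3-C1 bond.

Geometries and energies are those of the neural network potential OrbMol v2. Turning to the calculation, energies are gas-phase free energy (low modes after Grimme, 1 atm and 298 K), counted from the two partners' complex. The step comes out with a 5.5 kcal/mol barrier, and the blind forecast of 6.0 kcal/mol for the barrier came out 0.5 kcal/mol too high. For the step as a whole, the calculation finds a reaction energy of -24.4 kcal/mol between the two end minima. Just one starting arrangement and conformer of the partners was followed.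

Now the bonds, one at a time. The vinyl bond shows C3-C8 at 1.33 Å in the path's first minimum, C3-C8 measuring 1.35 Å at the saddle point and C3-C8 measuring 1.49 Å at the product end. The link from C8 into the ring shows a C8-C2 distance of 1.47 Å at the reactant end of the path, C8-C2 measuring 1.46 Å at the transition state and C8-C2 measuring 1.40 Å at the product end of the path. The new bond comes last. The optimised structures have C3-C1 measuring 1.55 Å at the product end of the path. Set beside that stands C3-C1 measuring 2.36 Å at the saddle, and the guess of 2.35 Å for C3-C1 lay 0.01 Å too short. The potential approximates ωB97M-V/def2-TZVPD.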